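Let us start with what the drawing tells us. The diene `[CH2:5]=[CH:8]/[CH:7]=[CH:2]/Cl` carries a chlorine on C2, one end of its four-carbon chain, and the opposite end, C5, is a plain methylene. Between them sit C7 and C8. The alkene partner `[CH2:1]=[CH:6]C(=O)N(C)C` has the dimethylamide group on C6, and C1 is its unsubstituted methylene end. With labels the whole step reads `Cl/[CH:2]=[CH:7]/[CH:8]=[CH2:5].CN(C)C(=O)[CH:6]=[CH2:1]>>CN(C)C(=O)[C@@H:6]1[C@H:2](Cl)[CH:7]=[CH:8][CH2:5][CH2:1]1`.

Two new bonds are needed: C5-C1 forms and C2-C6 forms. So the two methylene ends join, and the chlorine-bearing carbon joins the carbon that bears the dimethylamide group. Inside the diene, C5-C8 drops to a single bond, C7-C2 drops to a single bond, and C8-C7 rises to a double bond. In the alkene, C1-C6 drops to a single bond. At the saddle point the reacting atoms form a ring of six atoms, the approach is endo, and the diene is s-cis. The product `CN(C)C(=O)[C@H]1CCC=C[C@H]1Cl` has chlorine and amide on neighbouring carbons.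

The saddle point and the minima on both sides were optimised at B3LYP-D3(BJ)/def2-SVP, and every other level we look at is a single point on those geometries. How high is the climb, and how much does the number move when we change the level? Before any energy goes on the board we fix our convention: what follows is electronic energy at B3LYP-D3(BJ)/def2-SVP in the gas phase wherever nothing else is named, with each barrier counted from the separated molecules.

We take the shifts one level after another. For our opening change of level, in electronic energy in the gas phase, the change from B3LYP-D3(BJ)/def2-SVP to PBE0-D3(BJ)/def2-SVP//B3LYP-D3(BJ)/def2-SVP lowers the barrier, counted from the separated molecules, by 1.5 kcal/mol. Next on the board, in electronic energy in the gas phase, the change from B3LYP-D3(BJ)/def2-SVP to M06-2X/def2-SVP//B3LYP-D3(BJ)/def2-SVP raises the barrier, counted from the separated molecules, by 3.0 kcal/mol. Keeping that name and changing the basis set, in electronic energy in the gas phase, the change from B3LYP-D3(BJ)/def2-SVP to M06-2X/def2-TZVP//B3LYP-D3(BJ)/def2-SVP raises the barrier, counted from the separated molecules, by 7.1 kcal/mol. Moving on, in electronic energy in the gas phase, the change from B3LYP-D3(BJ)/def2-SVP to ωB97X-D/def2-SVP//B3LYP-D3(BJ)/def2-SVP raises the barrier, counted from the separated molecules, by 4.9 kcal/mol. And for the remaining level, in electronic energy in the gas phase, the change from B3LYP-D3(BJ)/def2-SVP to ωB97X-D/def2-TZVP//B3LYP-D3(BJ)/def2-SVP raises the barrier, counted from the separated molecules, by 9.5 kcal/mol.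

Now the barriers themselves. The geometry's own level gives a 7.6 kcal/mol barrier in electronic energy above the separated molecules at B3LYP-D3(BJ)/def2-SVP in the gas phase. Then the calculation gives a 6.1 kcal/mol barrier in electronic energy above the separated molecules at PBE0-D3(BJ)/def2-SVP//B3LYP-D3(BJ)/def2-SVP in the gas phase. Below that we write a 10.6 kcal/mol barrier in electronic energy above the separated molecules at M06-2X/def2-SVP//B3LYP-D3(BJ)/def2-SVP in the gas phase. Beside it the calculation gives a 14.7 kcal/mol barrier in electronic energy above the separated molecules at M06-2X/def2-TZVP//B3LYP-D3(BJ)/def2-SVP in the gas phase. Next we write a 12.5 kcal/mol barrier in electronic energy above the separated molecules at ωB97X-D/def2-SVP//B3LYP-D3(BJ)/def2-SVP in the gas phase. The calculation closes the column with a 17.1 kcal/mol barrier in electronic energy above the separated molecules at ωB97X-D/def2-TZVP//B3LYP-D3(BJ)/def2-SVP in the gas phase.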